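The reactant `CC(=O)/[CH:4]=[CH:1]/[CH:9]=[CH:6]/CCC[CH:7]=[CH2:8]` carries an acetyl group on C4, which is one end of the diene running through C1 and C9 to C6. The other end, C6, bears a chain of three methylene groups. That chain leads to C7, and C7 is double-bonded to the terminal carbon C8.

What does the step do to these atoms? It is drawn as `CC(=O)/[CH:4]=[CH:1]/[CH:9]=[CH:6]/CCC[CH:7]=[CH2:8]>>CC(=O)[C@@H:4]1[CH2:8][C@@H:7]2CCC[C@@H:6]2[CH:9]=[CH:1]1`. As drawn, from left to right, this step is an intramolecular Diels-Alder reaction.

Which bonds change? The bonds C6-C7 and C4-C8 form. C9-C1 rises to a double bond, while C6-C9, C1-C4 and C7-C8 each drop to a single bond. The product `CC(=O)[C@H]1C=C[C@H]2CCC[C@H]2C1` has a six-membered ring fused to a five-membered ring. The transition state taken here is cis, with the acetyl carbonyl group s-trans to the C1-C4 double bond.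

What might one foresee from the structures alone? The forecaster reasoned that the acetyl group would withdraw electron density from the diene. The forecaster judged that a plain alkene would make a mismatched partner for that diene. The barrier should therefore stand above that of a diene meeting an activated alkene. The forecaster reasoned that the tether would hold the alkene near the diene and that it would force a twisted transition structure. For the energy of the whole step, the forecaster reasoned that two new sigma bonds would replace two pi bonds and the diene conjugation. It expected the ketone to lose its conjugation with the alkene at some cost. The step should run downhill in electronic energy.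

How high is the barrier? Unless something else is named, an energy here is an electronic energy at ωB97M-V/def2-TZVP on geometries from B3LYP-D3(BJ)/def2-SVP in the gas phase and a barrier is counted from the reactant at its lowest located minimum. The calculation arrives at a 26.8 kcal/mol barrier in electronic energy above the reactant at its lowest located minimum at ωB97M-V/def2-TZVP//B3LYP-D3(BJ)/def2-SVP in the gas phase. The blind forecast of 27.0 kcal/mol for the barrier in electronic energy above the reactant at its lowest located minimum at ωB97M-V/def2-TZVP//B3LYP-D3(BJ)/def2-SVP in the gas phase turned out 0.2 kcal/mol too high, which counts as a hit.

What happens to that figure with each kind of energy? Zero-point energy comes in with a 27.9 kcal/mol barrier in electronic energy with zero-point energy above the reactant at its lowest located minimum at ωB97M-V/def2-TZVP//B3LYP-D3(BJ)/def2-SVP in the gas phase.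

The enthalpy of activation is the heat content of the transition state minus that of the reactant, with zero-point and thermal energy included. For this kind of energy the calculation has a 26.4 kcal/mol barrier in enthalpy above the reactant at its lowest located minimum at ωB97M-V/def2-TZVP//B3LYP-D3(BJ)/def2-SVP in the gas phase. At B3LYP-D3(BJ)/def2-SVP in the gas phase, enthalpy in place of electronic energy moves the barrier, counted from the reactant at its lowest located minimum, by 0.4 kcal/mol: the two values count as about the same.

Free energy brings a 31.5 kcal/mol barrier in free energy (harmonic, 1 atm) above the reactant at its lowest located minimum at ωB97M-V/def2-TZVP//B3LYP-D3(BJ)/def2-SVP in the gas phase. The treatment of low modes gives a 30.3 kcal/mol barrier in free energy (low modes after Grimme, 1 atm) above the reactant at its lowest located minimum at ωB97M-V/def2-TZVP//B3LYP-D3(BJ)/def2-SVP in the gas phase. The other standard state has a 31.5 kcal/mol barrier in free energy (harmonic, 1 M) above the reactant at its lowest located minimum at ωB97M-V/def2-TZVP//B3LYP-D3(BJ)/def2-SVP in the gas phase and a 30.3 kcal/mol barrier in free energy (low modes after Grimme, 1 M) above the reactant at its lowest located minimum at ωB97M-V/def2-TZVP//B3LYP-D3(BJ)/def2-SVP in the gas phase.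

Where does the step lead? The path ends with a -37.4 kcal/mol reaction energy in electronic energy between the minima at the two ends of the path at ωB97M-V/def2-TZVP//B3LYP-D3(BJ)/def2-SVP in the gas phase. The calculation also has a -32.1 kcal/mol reaction energy in electronic energy between the minima at the two ends of the path at B3LYP-D3(BJ)/def2-SVP in the gas phase. Beside these stands a -33.6 kcal/mol reaction energy in electronic energy between the reactant and the product, each at its lowest located minimum at ωB97M-V/def2-TZVP//B3LYP-D3(BJ)/def2-SVP in the gas phase. The blind forecast of -37.0 kcal/mol for the reaction energy in electronic energy between the reactant and the product, each at its lowest located minimum at ωB97M-V/def2-TZVP//B3LYP-D3(BJ)/def2-SVP in the gas phase turned out 3.4 kcal/mol too low.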